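`C/[N+:8]([O-:2])=[CH:3]/C1CC1.FC(F)(F)[C:6]#[CH:5]>>C[N:8]1[O:2][C:6](C(F)(F)F)=[CH:5][C@H:3]1C1CC1`

`C/[N+:8]([O-:2])=[CH:3]/C#N.FC(F)(F)[C:6]#[CH:5]>>C[N:8]1[O:2][C:6](C(F)(F)F)=[CH:5][C@@H:3]1C#N`

The two reactions shown share their class: either one, taken from left to right as drawn, is a 1,3-dipolar cycloaddition of a nitrone to an alkyne.

The single change between the two structures is the group on C3: a cyclopropyl group in the cyclopropyl member, a cyano group in the cyano member. On the left-hand side of each reaction stand two molecules. One is the nitrone, in which N8 bears a methyl group and a formal positive charge, O2 bears a formal negative charge, and N8 is joined to C3 by a double bond. The other is the alkyne, with a triple bond between C5 and C6; C5 bears hydrogen and C6 a trifluoromethyl group. On the right-hand side of each stands one molecule with a ring of five atoms, N8, O2, C6, C5 and C3, and no formal charges. Two bonds form, the same in both members: C3-C5 and O2-C6. C3-N8 drops to a single bond, and C5-C6 is a double bond on the right-hand side where the left-hand side has a triple bond. The changed group stands on an atom whose bonds change, on each side. On the left-hand side C3 holds it at the end of the double bond to N8; on the right-hand side C3 holds it as a ring atom bonded to N8 and C5.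

In the solvent model no structure is relaxed again: reactants and products stand as optimised in the gas phase; a difference of 1.0 kcal/mol or less is too close to call; above that, the lower reaction energy is the more negative or less positive one; neither the kind of energy nor the level changes: each number is an electronic reaction energy at B3LYP-D3(BJ)/def2-SVP; for both members the reaction energy is taken between the separate, relaxed molecules of the two sides, right-hand side less left-hand side.

In the gas phase the reaction energy of the cyclopropyl member is -53.5 kcal/mol and that of the cyano member -48.7 kcal/mol, so that the cyclopropyl member lies 4.8 kcal/mol lower.

The cyclopropyl member has a reaction energy of -50.2 kcal/mol in a conductor-like polarizable continuum model of toluene, the cyano member one of -45.5 kcal/mol; the difference comes to 4.7 kcal/mol, and the lower value belongs to the cyclopropyl member.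

Subtracting the cyclopropyl member's reaction energy from the cyano member's gives the energy of a formal exchange: the cyano member's reaction forwards, the cyclopropyl member's backwards.

From the gas phase to the conductor-like model of toluene, +3.3 kcal/mol is the shift of the cyclopropyl member's reaction energy and +3.2 kcal/mol that of the cyano member's; the difference between the two changes by 0.1 kcal/mol, from +4.8 kcal/mol to +4.7 kcal/mol.

From 307 reactions of this class 301 pairs were formed and counted: this change of medium shifts a reaction energy by 2.9 kcal/mol and the difference within a pair by 0.2 kcal/mol, median sizes; in eight pairs out of ten the difference changes by at most 0.5 kcal/mol; for the 193 pairs that can be ranked in the gas phase, the ranking in the conductor-like model of toluene is the same in 183, reversed in none and too close to call in 10; this pair is part of that count.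

If a further pair from the class is to be judged, carry the difference in the gas phase over unchanged; eight times out of ten the difference in the conductor-like model of toluene lies within 0.5 kcal/mol of that; the lower member stays the lower in 183 of 193 pairs that can be ranked; one reaction energy alone shifts by 2.9 kcal/mol in the median, at least double the 0.2 kcal/mol of a difference; whether the continuum model is right in itself, these counts do not say.

This pair: a change of 0.1 kcal/mol in the difference, within the 0.5 kcal/mol that covers eight pairs in ten; the ranking is the same both times: the cyclopropyl member lies lower in the gas phase and in the conductor-like model of toluene.

How often such an estimate holds was counted on some computed cases of the class; for further cases it may hold less often.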